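What sits on the reacting atoms? The drawing is `O=[N+]([O-])c1cccc([N:9]=[N+:5]=[N-:6])c1.C[C:8]#[C:7]c1ccoc1>>C[c:8]1[n:6][n:5][n:9](-c2cccc([N+](=O)[O-])c2)[c:7]1-c1ccoc1`. N9 carries a benzene ring with a nitro group meta to it. The triple bond has a furan ring on C7 and a methyl group on C8.

The step drawn here, read from left to right, is a 1,3-dipolar cycloaddition of an azide to an alkyne.

Which bonds must change? Two bonds form, N9-C7 and N6-C8, and a five-membered ring closes.

What should the structures lead one to expect of the climb? The forecaster reasoned that the two rings on neighbouring atoms would exact a price at the transition state. It argued that the nitro group should lower the frontier orbitals of the azide and help the alkyne donate into it. The furan ring should polarise the triple bond. The forecaster concluded that these effects would partly offset the price. The barrier should then sit in the usual range for an unactivated internal alkyne.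

And what of the overall change? The forecaster reasoned that trading two pi bonds for two sigma bonds and a delocalised ring would release a great deal of energy. It thought that the three substituents on the new ring would temper this slightly.

How high is the saddle point? Throughout, unless something else is named, an energy here is an electronic energy at ωB97M-V/def2-TZVP on geometries from B3LYP-D3(BJ)/def2-SVP in the gas phase and a barrier is counted from the separated molecules. The calculation arrives at a barrier of 18.4 kcal/mol at ωB97M-V/def2-TZVP//B3LYP-D3(BJ)/def2-SVP in the gas phase, in electronic energy, above the separated molecules.

The blind forecast of 27.0 kcal/mol for the barrier in electronic energy above the separated molecules at ωB97M-V/def2-TZVP//B3LYP-D3(BJ)/def2-SVP in the gas phase was 8.6 kcal/mol too high.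

From where is the climb counted? The two partners also form a complex, a minimum at the reactant end of the path. That starting point brings a barrier of 27.5 kcal/mol at ωB97M-V/def2-TZVP//B3LYP-D3(BJ)/def2-SVP in the gas phase, in electronic energy, above the complex of the two partners. The two zeros also lie apart at the level of the geometries. Counted from the complex of the two partners the barrier in electronic energy at B3LYP-D3(BJ)/def2-SVP in the gas phase is 11.7 kcal/mol higher than counted from the separated molecules. The depth of the complex is no sharp number here: in a double-zeta basis close partners borrow each other's basis functions, and that lowers both the complex and the transition state by a few kcal/mol against the separated molecules.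

What does another level do with the same structures? In the calculation, one set of structures, the saddle point and the minima on both sides as optimised at B3LYP-D3(BJ)/def2-SVP, gives a barrier in electronic energy above the separated molecules in the gas phase of 11.8 kcal/mol at B3LYP-D3(BJ)/def2-SVP, 18.0 kcal/mol at M06-2X/6-311+G(d,p), 17.1 kcal/mol at M06-2X/6-31G(d), 20.8 kcal/mol at ωB97X-D/def2-TZVP and 18.4 kcal/mol at ωB97M-V/def2-TZVP.

Each of these can be set against the level of the geometries. From B3LYP-D3(BJ)/def2-SVP to M06-2X/6-311+G(d,p)//B3LYP-D3(BJ)/def2-SVP the barrier, counted from the separated molecules, rises by 6.2 kcal/mol; both barriers are in electronic energy in the gas phase. Likewise, from B3LYP-D3(BJ)/def2-SVP to M06-2X/6-31G(d)//B3LYP-D3(BJ)/def2-SVP the barrier, counted from the separated molecules, rises by 5.3 kcal/mol; both barriers are in electronic energy in the gas phase. For the remaining functional, from B3LYP-D3(BJ)/def2-SVP to ωB97X-D/def2-TZVP//B3LYP-D3(BJ)/def2-SVP the barrier, counted from the separated molecules, rises by 9.0 kcal/mol; both barriers are in electronic energy in the gas phase.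

What does a continuum medium do? Going from the gas phase to a conductor-like polarizable continuum model of acetonitrile at B3LYP-D3(BJ)/def2-SVP, in electronic energy, raises the barrier, counted from the separated molecules, by 3.0 kcal/mol, and going from the gas phase to the SMD (solvation model based on density) continuum model of acetonitrile at B3LYP-D3(BJ)/def2-SVP, in electronic energy, raises the barrier, counted from the separated molecules, by 2.4 kcal/mol. For the other solvent, going from the gas phase to a conductor-like polarizable continuum model of toluene at B3LYP-D3(BJ)/def2-SVP, in electronic energy, raises the barrier, counted from the separated molecules, by 1.7 kcal/mol, and going from the gas phase to the SMD (solvation model based on density) continuum model of toluene at B3LYP-D3(BJ)/def2-SVP, in electronic energy, raises the barrier, counted from the separated molecules, by 1.1 kcal/mol.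

Where does the step lead? The path ends with a reaction energy of -60.4 kcal/mol at ωB97M-V/def2-TZVP//B3LYP-D3(BJ)/def2-SVP in the gas phase, in electronic energy, between the minima at the two ends of the path. The geometry's own level has a reaction energy of -56.2 kcal/mol at B3LYP-D3(BJ)/def2-SVP in the gas phase, in electronic energy, between the minima at the two ends of the path. The step has a reaction energy of -70.4 kcal/mol at ωB97M-V/def2-TZVP//B3LYP-D3(BJ)/def2-SVP in the gas phase, in electronic energy, between the separate, relaxed molecules of the two sides.

The blind forecast of -60.0 kcal/mol for the reaction energy in electronic energy between the separate, relaxed molecules of the two sides at ωB97M-V/def2-TZVP//B3LYP-D3(BJ)/def2-SVP in the gas phase was 10.4 kcal/mol too high.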